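I start with the drawing. The reactant is `CC(=O)c1ccc([C:5]2=[CH:6][CH2:9][S:1](=O)(=O)[CH2:8]2)cc1`. Its ring has five members: one sulfur and four carbons. S1 carries two oxygens. C8 and C9 are the two methylene groups bonded to S1. C5 and C6 share the ring double bond. C6 carries one hydrogen. C5 carries a benzene ring, and that benzene ring has an acetyl group para to C5. C8 therefore sits next to the substituted carbon, and C9 sits next to the carbon with the hydrogen.

The step drawn here, read from left to right, is a cheletropic loss of sulfur dioxide from a 3-sulfolene to a diene.

The products are `[CH2:9]=[CH:6][C:5](=[CH2:8])c1ccc(C(C)=O)cc1` and `O=[S:1]=O`. I list the bond changes. C9-S1 breaks. C8-S1 breaks. C9-C6 rises to a double bond. C5-C8 rises to a double bond. C6-C5 drops to a single bond.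

Now the height of this step. How high is the barrier? Which kind of energy do I quote? From which point do I count?

I fix my convention here: the level is ωB97M-V/def2-TZVP//B3LYP-D3(BJ)/def2-SVP in the gas phase and the energies are given in electronic energy, unless something else is named; a barrier is counted from the reactant at its lowest located minimum. On that footing, the calculation finds a 33.6 kcal/mol barrier in electronic energy above the reactant at its lowest located minimum at ωB97M-V/def2-TZVP//B3LYP-D3(BJ)/def2-SVP in the gas phase.

That is my bare starting number. I go on to the next kind of energy. Zero-point energy is the vibrational energy that every molecule retains even at absolute zero. With that term included, I write down a 31.7 kcal/mol barrier in electronic energy with zero-point energy above the reactant at its lowest located minimum at ωB97M-V/def2-TZVP//B3LYP-D3(BJ)/def2-SVP in the gas phase. As a shift, going from electronic energy to electronic energy with zero-point energy at B3LYP-D3(BJ)/def2-SVP in the gas phase lowers the barrier, counted from the reactant at its lowest located minimum, by 2.0 kcal/mol.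

The next term brings me to a 32.0 kcal/mol barrier in enthalpy above the reactant at its lowest located minimum at ωB97M-V/def2-TZVP//B3LYP-D3(BJ)/def2-SVP in the gas phase.

Free energy comes after that. I write down a 31.2 kcal/mol barrier in free energy (harmonic, 1 atm) above the reactant at its lowest located minimum at ωB97M-V/def2-TZVP//B3LYP-D3(BJ)/def2-SVP in the gas phase. Again as a shift, going from electronic energy to free energy (harmonic, 1 atm) at B3LYP-D3(BJ)/def2-SVP in the gas phase lowers the barrier, counted from the reactant at its lowest located minimum, by 2.5 kcal/mol.

Now the low modes. I switch their treatment and arrive at a 31.2 kcal/mol barrier in free energy (low modes after Grimme, 1 atm) above the reactant at its lowest located minimum at ωB97M-V/def2-TZVP//B3LYP-D3(BJ)/def2-SVP in the gas phase.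

The standard state is my last choice among the kinds of energy. I take the harmonic treatment again and note a 31.2 kcal/mol barrier in free energy (harmonic, 1 M) above the reactant at its lowest located minimum at ωB97M-V/def2-TZVP//B3LYP-D3(BJ)/def2-SVP in the gas phase. With the low modes after Grimme, I note a 31.2 kcal/mol barrier in free energy (low modes after Grimme, 1 M) above the reactant at its lowest located minimum at ωB97M-V/def2-TZVP//B3LYP-D3(BJ)/def2-SVP in the gas phase.

One question remains: where does the count begin? This step starts from one molecule, so no complex of two partners enters. My zero so far has been the reactant at its lowest located minimum. The path also has a minimum at its reactant end, and that is a starting point in its own right. Counted from that point, the step has a 33.6 kcal/mol barrier in electronic energy above the minimum at the reactant end of the path at ωB97M-V/def2-TZVP//B3LYP-D3(BJ)/def2-SVP in the gas phase.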